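Task: follow `NC(=O)[C:8](/[CH:4]=[CH:7]/CCC[CH:6]=[CH2:1])=[CH2:5]>>NC(=O)[C:8]1=[CH:4][C@@H:7]2CCC[C@H:6]2[CH2:1][CH2:5]1` along its path from the reactant end to the product end, and state where the transition state lies and how high the barrier is.

The amide group sits on C8. C8 carries the methylene end C5 by a double bond and is joined to C4 by a single bond. C4 is double-bonded to C7, and each of these two atoms bears one hydrogen. C7 also carries a tether of three methylene groups, and this tether ends at C6. C6 is double-bonded to the second methylene end, C1. All the reacting atoms therefore lie in one molecule: C5, C8, C4 and C7 hold two of the double bonds, and C6 and C1 hold the third.

Two bonds form, C7-C6 and C5-C1. C4-C8 rises to a double bond, while C7-C4, C8-C5 and C6-C1 each drop to a single bond. The amide group stays on C8. The product as drawn holds a six-membered ring fused to a five-membered ring.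

As drawn, from left to right, this step is an intramolecular Diels-Alder reaction. Along the path the bonds change in one stage.

Two conventions hold for the numbers of the calculation. Unless something else is named, an energy here is an electronic energy at B3LYP-D3(BJ)/def2-SVP in the gas phase and a barrier is counted from the minimum at the reactant end of the path. By bond order is meant the Wiberg bond order in the IAO basis, by charge the IAO charge.

Where does the transition state lie? 44% of the stretch of the path in which the bonds change lies before the transition state. The atoms to look at there are the pairs C7 and C6, C5 and C1. Once 44% of the stretch of the path in which the bonds change lies behind, the electronic energy at B3LYP-D3(BJ)/def2-SVP in the gas phase has come to 17.7 kcal/mol above the minimum at the reactant end of the path; C7-C6 measures 2.30 Å (bond order 0.30), C5-C1 measures 2.22 Å (0.38).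

How high is the barrier? The climb comes out as a 17.7 kcal/mol barrier at B3LYP-D3(BJ)/def2-SVP in the gas phase, in electronic energy, above the minimum at the reactant end of the path, with a 22.5 kcal/mol barrier at ωB97M-V/def2-TZVP//B3LYP-D3(BJ)/def2-SVP in the gas phase, in electronic energy, above the minimum at the reactant end of the path beside it.

How far have the two forming bonds come at this saddle point? The two forming bonds have made 34% of their change in bond order at the transition state, on average: by that measure (under 40% early, over 60% late) it is early; where it lies on the way, in per cent of the stretch, is another measure. The two rings meet at C7-C6, and at the saddle point the ring fusion is trans.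

Then the bonds to look at are again C7-C6 and C5-C1. Once 76% of the stretch of the path in which the bonds change lies behind, the electronic energy at B3LYP-D3(BJ)/def2-SVP in the gas phase has come to 1.4 kcal/mol below the minimum at the reactant end of the path; C7-C6 measures 1.96 Å (bond order 0.73), C5-C1 measures 1.82 Å (0.86).

From the point at 76% of that stretch the energy has 35.6 kcal/mol yet to fall to the minimum at the product end of the path. The calculation gives a -37.0 kcal/mol reaction energy at B3LYP-D3(BJ)/def2-SVP in the gas phase, in electronic energy, between the minima at the two ends of the path.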